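`C[C@H:9]([CH:3]=O)[C@@H:8](C)[NH2:4]`

An aldehyde group on C9 and a primary amino group on C8 sit on neighbouring carbons in the reaction as drawn: `C[C@H:9]([CH:3]=O)[C@@H:8](C)[NH2:4]>>C/[CH:9]=[CH:8]\C.O=[CH:3][NH2:4]`. What changes in this step is this: a carbon-nitrogen bond forms, a carbon-carbon bond breaks, a carbon-nitrogen bond breaks and a carbon-carbon single bond becomes a double bond; the class of this step holds steps that start from one molecule, taken from two public data sets and computed anew, that share one pattern of such changes with it. The class takes in which changing bonds share an atom and leaves out all else in a structure; in size the members go up to 10 non-hydrogen atoms. The reactant is an open-chain beta-amino aldehyde with no formal charge and no ring. C9 bears a methyl group, one hydrogen and the aldehyde carbon C3. C8 bears a methyl group, one hydrogen and the amino nitrogen N4. C8 and C9 are both stereocentres as drawn and are joined to each other by a single bond. C3 carries one hydrogen and a double bond to oxygen, and N4 carries two hydrogens. In the chain, C8 and C9 are the two carbons between N4 and C3. In this one step, N4-C3 forms, C9-C3 breaks, C8-N4 breaks and C8-C9 rises to a double bond. At the saddle point, C3, C9, C8 and N4 form a ring of four atoms. Two molecules come out of the step. One is the alkene `C/[CH:9]=[CH:8]\C`, whose new double bond joins C8 and C9, each bearing one methyl group and one hydrogen, with the methyl groups cis. The other is formamide, `[NH2:4][CH:3]=O`, in which C3 now bears N4 in place of C9. Geometries from B3LYP-D3(BJ)/def2-SVP; on them electronic energies in the gas phase, barriers from the minimum at the reactant end of the path. Between M06-2X/def2-TZVP and ωB97M-V/def2-TZVP this step's barrier moves by -0.4 kcal/mol: from 61.1 kcal/mol to 60.7 kcal/mol. Among the 419 steps of its class computed alike the median move is +0.1 kcal/mol; between -1.2 kcal/mol and +1.2 kcal/mol lie eight of ten: this step lies inside that span. The class's median move is small, +0.1 kcal/mol, so it is the allowance that counts; the barrier at ωB97M-V/def2-TZVP of a next step computed alike is estimated by its barrier at M06-2X/def2-TZVP with the class's median added, give or take 1.3 kcal/mol: eight of ten or more of the counted steps lay inside. On this step itself the barrier at M06-2X/def2-TZVP lies 0.4 kcal/mol from the one at ωB97M-V/def2-TZVP; the median added brings it to 61.2 kcal/mol, 0.5 kcal/mol away: within the allowance; on this step the median added makes the miss larger, not smaller. This step is itself among the 419 steps counted.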